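Start with what the drawing shows. The diene `C[C:5]1=[CH:3][CH:6]=[CH:7]C1` is a five-membered carbocycle whose two double bonds, C5-C3 and C6-C7, are joined through C3-C6. A methyl group sits directly on C5, one of the two diene ends; the other end, C7, carries only a hydrogen. Both ends are tied to the same ring methylene. The partner is plain ethylene, `[CH2:4]=[CH2:9]`, with nothing but hydrogens on C4 and C9.

To reach `C[C@@:5]12[CH:3]=[CH:6][C@@H:7]([CH2:9][CH2:4]1)C2`, two new bonds are needed. C5-C4 forms at the methyl-bearing carbon, and C7-C9 forms at the unsubstituted end. Inside the diene, C5-C3 drops to a single bond, C6-C7 drops to a single bond, and C3-C6 rises to a double bond. In ethylene, C4-C9 drops to a single bond. At the transition state the reacting atoms form a ring of six atoms, and the old ring methylene ends up as the one-carbon bridge of the bicyclic product.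

What I want from the computation is simple to ask. How high is the barrier? And how firmly does that number stand when the same geometries are handed to another method?

A barrier only means something once its conventions are fixed, and for what comes next the level is ωB97M-V/def2-TZVP//B3LYP-D3(BJ)/def2-SVP in the gas phase and the energies are given in electronic energy, unless something else is named; a barrier is counted from the separated molecules. For this cycloaddition the calculation finds a barrier of 18.5 kcal/mol in electronic energy above the separated molecules at ωB97M-V/def2-TZVP//B3LYP-D3(BJ)/def2-SVP in the gas phase.

Now the same saddle point through other methods: the barrier in electronic energy above the separated molecules in the gas phase, always with the saddle point and the minima on both sides as optimised at B3LYP-D3(BJ)/def2-SVP, comes to 13.6 kcal/mol at B3LYP-D3(BJ)/def2-SVP, 16.1 kcal/mol at M06-2X/6-311+G(d,p), 11.0 kcal/mol at PBE0-D3(BJ)/def2-SVP, 17.2 kcal/mol at ωB97X-D/def2-SVP and 18.5 kcal/mol at ωB97M-V/def2-TZVP.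

The shifts against the geometry's own method can be taken one at a time. For the hybrid run in the same small basis, set against B3LYP-D3(BJ)/def2-SVP, PBE0-D3(BJ)/def2-SVP//B3LYP-D3(BJ)/def2-SVP lowers the barrier, counted from the separated molecules, by 2.6 kcal/mol, both in electronic energy in the gas phase. Turning to the next method, set against B3LYP-D3(BJ)/def2-SVP, M06-2X/6-311+G(d,p)//B3LYP-D3(BJ)/def2-SVP raises the barrier, counted from the separated molecules, by 2.6 kcal/mol, both in electronic energy in the gas phase. Finally, set against B3LYP-D3(BJ)/def2-SVP, ωB97X-D/def2-SVP//B3LYP-D3(BJ)/def2-SVP raises the barrier, counted from the separated molecules, by 3.6 kcal/mol, both in electronic energy in the gas phase.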